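`CC(C)(C)[C:9]#[CH:5].Br[B:7](Br)[Br:2]>>CC(C)(C)/[C:9](=[CH:5]/[Br:2])[B:7](Br)Br`

`Br[C:9]#[CH:5].Br[B:7](Br)[Br:2]>>Br/[C:9](=[CH:5]/[Br:2])[B:7](Br)Br`

As drawn, from left to right, either reaction is a haloboration of an alkyne, boron and the halogen adding to one side over four centres.

The single change between the two structures is the group on C9, an atom that gains a bond in the reaction: the tert-butyl member carries a tert-butyl group there, the bromo member a bromine atom. Each alkyne is terminal, with a triple bond between C9 and C5 and a hydrogen on C5. The tert-butyl group is joined to C9 through its central carbon, which bears three methyl groups. The bromine of the bromo member is bonded directly to C9 and takes no part in the bonds that form or break. The partner in both reactions is boron tribromide, in which B7 holds three bromine atoms, one of them labelled Br2. Two bonds form and one breaks: C9-B7 and C5-Br2 form, and B7-Br2 breaks. C9-C5 is a triple bond in the alkyne and a double bond in the product. Each product is an alkene. Its C9 bears the varied group and a dibromoboryl group built on B7, and its C5 bears a hydrogen and Br2.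

Each structure is optimised at B3LYP-D3(BJ)/def2-SVP, and the harmonic frequencies are computed on it at the same level; the level and the medium stay the same throughout: B3LYP-D3(BJ)/def2-SVP, in the gas phase; gaps of 1.0 kcal/mol or less are left uncalled; the zero of both barriers is the separated molecules; a zero-point-corrected energy holds the electronic energy and the zero-point energy of the harmonic vibrations. The tert-butyl member comes to a barrier of 10.2 kcal/mol in electronic energy, the bromo member to one of 14.0 kcal/mol, a gap of 3.8 kcal/mol with the tert-butyl member as the lower. In the zero-point-corrected energy the barrier is 10.8 kcal/mol for the tert-butyl member and 13.9 kcal/mol for the bromo member: the tert-butyl member has the lower barrier, by 3.1 kcal/mol. The barriers move by +0.6 kcal/mol for the tert-butyl member and by -0.1 kcal/mol for the bromo member between electronic energy and the zero-point-corrected energy; the gap, the bromo member's barrier less the tert-butyl member's, goes from +3.8 kcal/mol to +3.1 kcal/mol: a move of 0.7 kcal/mol. Over 35 counted pairs, made of 39 reactions of this class, a gap moves by 0.1 kcal/mol in the median where a barrier moves by 0.5 kcal/mol (sizes alone), and by 0.4 kcal/mol or less in eight pairs of ten; 30 of the pairs have a gap that is called in electronic energy: in the zero-point-corrected energy the order is kept in 29 of these, turned round in none and too close to call in 1; the count takes in this pair too. Turning to a further pair of the class, the estimate of the gap in the zero-point-corrected energy is the gap in electronic energy, to within 0.4 kcal/mol in eight cases of ten; a single barrier is another matter: its median move, 0.5 kcal/mol, is at least twice the gap's, 0.1 kcal/mol; how true the harmonic treatment is lies outside these numbers. For this pair the gap's move is 0.7 kcal/mol: beyond the 0.4 kcal/mol that covers eight cases of ten; the pair's order holds: the tert-butyl member has the lower barrier in electronic energy and in the zero-point-corrected energy.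

How often such an estimate holds was counted on some computed cases of the class; for further cases it may hold less often.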